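`COC(=O)Oc1ccc[c:4]([O:3][C:7](SC)=[S:1])c1`

C4-O3 has to break and C4-S1 has to form. In the reaction as drawn, `COC(=O)Oc1ccc[c:4]([O:3][C:7](SC)=[S:1])c1>>COC(=O)Oc1ccc[c:4]([S:1][C:7](SC)=[O:3])c1`, C4 is the ring carbon that changes its neighbour, and every other ring atom keeps the neighbours it has. As drawn, from left to right, this step is a 1,3 shift of an aryl group from oxygen to sulfur in O-aryl thiono compounds. In the reactant, C4 carries O3, O3 is joined to C7, and C7 carries S1 through a double bond and a methylthio group through a single bond. In the product, C4 carries S1, S1 is joined to C7, and C7 carries O3 through a double bond, with the methylthio group still in place. The drawings therefore ask for two further changes at C7: O3-C7 rises to a double bond and C7-S1 drops to a single bond. C7 stays bonded to both O3 and S1 on each side of the arrow, so the ring passes through C4 from O3 to S1. Put atom by atom, S1 stands on C7 alone in the reactant and on both C4 and C7 in the product, while O3 stands on both C4 and C7 in the reactant and on C7 alone in the product. The benzene ring also bears a methoxycarbonyloxy group, meta to C4, and that group is drawn alike on both sides. The methyl group on the sulfur of the methylthio group is likewise drawn alike on both sides.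

Throughout, unless something else is named, barriers are counted from the minimum at the reactant end of the path and given in electronic energy, in the gas phase, at B3LYP-D3(BJ)/def2-SVP. Likewise, the charges are IAO charges and the bond orders are of Wiberg's kind, in the IAO basis. Along the path the bonds change in one stage. Seen from C4, the atoms to look at are S1 and O3. The point at 3% of the stretch of the path in which the bonds change has an electronic energy at B3LYP-D3(BJ)/def2-SVP in the gas phase of 17.2 kcal/mol above the minimum at the reactant end of the path, with 2.60 Å for C4-S1 (bond order 0.07), 1.47 Å for C4-O3 (0.88). Where does the transition state lie along this stretch? The transition state lies at 48% of the stretch of the path in which the bonds change. How high is it? The calculation gives a 40.3 kcal/mol barrier in electronic energy above the minimum at the reactant end of the path at B3LYP-D3(BJ)/def2-SVP in the gas phase. Beside it stands a 41.8 kcal/mol barrier in electronic energy above the minimum at the reactant end of the path at ωB97M-V/def2-TZVP//B3LYP-D3(BJ)/def2-SVP in the gas phase. How far have the two bonds changed in bond order at that saddle point? At the transition state the two forming and breaking bonds stand, on average, at 53% of their change in bond order; under 40% counts as early and over 60% as late, so it is central; the per cent of the stretch measures something else, the place on the way. Beyond the transition state, S1 and O3 remain the atoms to look at on C4. The point at 73% of the stretch of the path in which the bonds change has an electronic energy at B3LYP-D3(BJ)/def2-SVP in the gas phase of 30.4 kcal/mol above the minimum at the reactant end of the path, with 2.15 Å for C4-S1 (bond order 0.83), 2.09 Å for C4-O3 (0.13). The point at 73% of that stretch is not the path's end: its energy stands 43.4 kcal/mol above the minimum at the product end of the path. The step has a reaction energy that comes to -13.0 kcal/mol in electronic energy between the minima at the two ends of the path at B3LYP-D3(BJ)/def2-SVP in the gas phase.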